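`C[B:8](C)[CH2:1]/[CH:2]=[CH:6]\c1cccc(C#N)c1`

The boron atom B8 carries two methyl groups and is bonded to the methylene carbon C1. C1 is bonded to C2, and C2 is double-bonded to C6. C6 bears a benzene ring with a cyano group in the meta position, and that ring stands cis to C1 across the double bond. The step is written `C[B:8](C)[CH2:1]/[CH:2]=[CH:6]\c1cccc(C#N)c1>>C[B:8](C)[C@@H:6](c1cccc(C#N)c1)[CH:2]=[CH2:1]`. The B8-C6 bond forms and the B8-C1 bond breaks, while C2-C6 drops to a single bond and C1-C2 rises to a double bond. The step drawn here, read from left to right, is a 1,3-borotropic shift of an allylboron compound.

From the structures one would expect the C2-C6 double bond to lose its conjugation with the aryl ring on the way to the saddle point. The forecaster reasoned that this would make the allyl fragment a poorer donor toward boron. The aryl group on C6 would also have to be accommodated next to the two methyl groups on boron. The forecaster judged that the cyano group would change the picture only slightly. The barrier was expected to lie a little above that of an unsubstituted allylborane. For the whole step, a boron on a benzylic carbon and the departure from the cis double bond should help the product. The forecaster reasoned that the lost aryl conjugation would cost more, and that the step should end slightly uphill.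

Barriers are counted from the reactant at its lowest located minimum; unless something else is named they are given in electronic energy, in the gas phase, at ωB97M-V/def2-TZVP//B3LYP-D3(BJ)/def2-SVP. The calculation finds a barrier in electronic energy above the reactant at its lowest located minimum at ωB97M-V/def2-TZVP//B3LYP-D3(BJ)/def2-SVP in the gas phase that comes to 14.1 kcal/mol. The blind forecast of 14.0 kcal/mol for the barrier in electronic energy above the reactant at its lowest located minimum at ωB97M-V/def2-TZVP//B3LYP-D3(BJ)/def2-SVP in the gas phase came out 0.1 kcal/mol too low, which counts as a hit.

Counting the zero-point vibrations yields a barrier in electronic energy with zero-point energy above the reactant at its lowest located minimum at ωB97M-V/def2-TZVP//B3LYP-D3(BJ)/def2-SVP in the gas phase that comes to 15.1 kcal/mol. The next entry for this saddle point is a barrier in enthalpy above the reactant at its lowest located minimum at ωB97M-V/def2-TZVP//B3LYP-D3(BJ)/def2-SVP in the gas phase that comes to 14.2 kcal/mol. Thermal and harmonic vibrational terms then lead to a barrier in free energy (harmonic, 1 atm) above the reactant at its lowest located minimum at ωB97M-V/def2-TZVP//B3LYP-D3(BJ)/def2-SVP in the gas phase that comes to 18.0 kcal/mol. With the low modes treated after Grimme, the figure becomes a barrier in free energy (low modes after Grimme, 1 atm) above the reactant at its lowest located minimum at ωB97M-V/def2-TZVP//B3LYP-D3(BJ)/def2-SVP in the gas phase that comes to 16.6 kcal/mol.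

The standard state of a free energy is the reference concentration or pressure assigned to each dissolved species. On the molar reference, the harmonic treatment gives a barrier in free energy (harmonic, 1 M) above the reactant at its lowest located minimum at ωB97M-V/def2-TZVP//B3LYP-D3(BJ)/def2-SVP in the gas phase that comes to 18.0 kcal/mol. The low-mode treatment on that reference gives a barrier in free energy (low modes after Grimme, 1 M) above the reactant at its lowest located minimum at ωB97M-V/def2-TZVP//B3LYP-D3(BJ)/def2-SVP in the gas phase that comes to 16.6 kcal/mol.

The path ends with a 3.0 kcal/mol reaction energy in electronic energy between the minima at the two ends of the path at ωB97M-V/def2-TZVP//B3LYP-D3(BJ)/def2-SVP in the gas phase. The same two minima show a 4.4 kcal/mol reaction energy in electronic energy between the minima at the two ends of the path at B3LYP-D3(BJ)/def2-SVP in the gas phase. The relaxed molecules show a 3.4 kcal/mol reaction energy in electronic energy between the separate, relaxed molecules of the two sides at ωB97M-V/def2-TZVP//B3LYP-D3(BJ)/def2-SVP in the gas phase. As for the energy of the whole step, the blind forecast of 2.0 kcal/mol for the reaction energy in electronic energy between the separate, relaxed molecules of the two sides at ωB97M-V/def2-TZVP//B3LYP-D3(BJ)/def2-SVP in the gas phase came out 1.4 kcal/mol too low, which counts as a hit.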